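In the labelled reaction `O=c1o[cH:7][cH:9][cH:2][cH:3]1.COB(OC)[C:6]#[CH:4]>>COB(OC)[C:6]1=[CH:4][C@@H:7]2OC(=O)[C@H:3]1[CH:2]=[CH:9]2`, C3 stands next to the carbonyl carbon of the ring and C7 next to the ring oxygen, and C9 and C2, each with one hydrogen, link these two ends. On the alkyne partner, C6 bears the boron atom with its two methoxy groups, and C4 bears a hydrogen. The step drawn here, read from left to right, is a Diels-Alder reaction of a 2-pyrone with an alkyne. Two bonds form, C3-C6 and C7-C4, so C6 ends up joined to the carbon beside the carbonyl group and C4 to the carbon beside the ring oxygen. C3-C2 and C9-C7 drop to single bonds, C2-C9 rises to a double bond, and the triple bond C6-C4 ends as a double bond with the boron group still on C6. The ring oxygen and the carbonyl carbon stay in place as a bridge between C7 and C3.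

The open questions concern one saddle point. How high is it? Does its height change when another kind of energy replaces the bare electronic energy? And from which starting point is the climb counted?

The setting, unless another is named: electronic energy, ωB97M-V/def2-TZVP//B3LYP-D3(BJ)/def2-SVP, the gas phase, with a barrier measured from the separated molecules. The step has a 19.9 kcal/mol barrier at ωB97M-V/def2-TZVP//B3LYP-D3(BJ)/def2-SVP in the gas phase, in electronic energy, above the separated molecules. The first correction concerns the vibrations. Zero-point energy is the vibrational energy that a molecule retains even in its lowest state. With this term included, the saddle point stands at a 20.8 kcal/mol barrier at ωB97M-V/def2-TZVP//B3LYP-D3(BJ)/def2-SVP in the gas phase, in electronic energy with zero-point energy, above the separated molecules. Enthalpy is the next kind of energy, and the step shows a 20.3 kcal/mol barrier at ωB97M-V/def2-TZVP//B3LYP-D3(BJ)/def2-SVP in the gas phase, in enthalpy, above the separated molecules. Free energy comes next, and the saddle point stands at a 34.0 kcal/mol barrier at ωB97M-V/def2-TZVP//B3LYP-D3(BJ)/def2-SVP in the gas phase, in free energy (harmonic, 1 atm), above the separated molecules. The barrier, counted from the separated molecules, rises by 14.1 kcal/mol when free energy (harmonic, 1 atm) takes the place of electronic energy at B3LYP-D3(BJ)/def2-SVP in the gas phase. Another variant treats the low modes separately, and it places the step at a 34.8 kcal/mol barrier at ωB97M-V/def2-TZVP//B3LYP-D3(BJ)/def2-SVP in the gas phase, in free energy (low modes after Grimme, 1 atm), above the separated molecules. The standard state is another choice, and the step then comes out with a 32.1 kcal/mol barrier at ωB97M-V/def2-TZVP//B3LYP-D3(BJ)/def2-SVP in the gas phase, in free energy (harmonic, 1 M), above the separated molecules and with a 32.9 kcal/mol barrier at ωB97M-V/def2-TZVP//B3LYP-D3(BJ)/def2-SVP in the gas phase, in free energy (low modes after Grimme, 1 M), above the separated molecules.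

All of these counts start from the separated molecules. The two partners also form a complex, and this minimum at the reactant end of the path is a starting point of its own. Counted from it, the step has a 26.4 kcal/mol barrier at ωB97M-V/def2-TZVP//B3LYP-D3(BJ)/def2-SVP in the gas phase, in electronic energy, above the complex of the two partners. The same starting point gives a 28.6 kcal/mol barrier at ωB97M-V/def2-TZVP//B3LYP-D3(BJ)/def2-SVP in the gas phase, in free energy (harmonic, 1 atm), above the complex of the two partners. How far apart do the two zeros lie? Counted from the complex of the two partners the barrier in electronic energy at B3LYP-D3(BJ)/def2-SVP in the gas phase is 9.0 kcal/mol higher than counted from the separated molecules. One caution: in a basis of this size each partner borrows the other's basis functions once the two are close, which lowers the complex and the transition state by a few kcal/mol against the separated molecules (basis-set superposition). What remains is where the step leads. The step has a -27.4 kcal/mol reaction energy at ωB97M-V/def2-TZVP//B3LYP-D3(BJ)/def2-SVP in the gas phase, in electronic energy, between the minima at the two ends of the path. The path has a -23.4 kcal/mol reaction energy at B3LYP-D3(BJ)/def2-SVP in the gas phase, in electronic energy, between the minima at the two ends of the path.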